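`COC(=O)c1ccc([N+:4]([BH3-:9])=[CH2:8])cc1`

Nitrogen N4 in `COC(=O)c1ccc([N+:4]([BH3-:9])=[CH2:8])cc1>>COC(=O)c1ccc([N:4]([BH2:9])[CH3:8])cc1` carries three groups as drawn: the methylene carbon C8, joined to it by a double bond; the boron atom B9, joined to it by a single bond; and a benzene ring. The reactant is a neutral molecule with a formal positive charge on N4 and a formal negative charge on B9. Boron B9 bears three hydrogens, one of them named H9, and has N4 as its fourth neighbour. Carbon C8 bears two hydrogens and has N4 as its third neighbour. The benzene ring holds a methyl ester group para to N4. Atoms B9 and C8 are both bonded to N4 and have no bond to each other, which places H9 three bonds away from C8 along the chain through B9 and N4. In the single step drawn, H9 moves from boron to carbon: the B9-H9 bond breaks, the H9-C8 bond forms, and C8-N4 drops to a single bond. In the product, C8 is a methyl group on N4, B9 bears two hydrogens and has three neighbours, and both formal charges are gone. For this reaction's class there is a card (the numbers of one class's reactions, counted together), made from 57 reactions that we computed ourselves; as drawn, each is a hydride shift from boron to carbon in the Lewis adduct of a borane and an imine; all of them start from the adduct of borane, dimethylborane, or another borane with a hydrogen on boron, and the N-methylimine of cyclobutanone, an imine of formaldehyde, an imine of acetone, or an N-methyl ketimine with two identical carbon groups on the imine carbon, and have their barrier counted from that adduct, not from the free reactants. At ωB97M-V/def2-TZVP//B3LYP-D3(BJ)/def2-SVP in the gas phase, all energies are electronic; a barrier counts from the minimum at the reactant end of the path. With 25.1 kcal/mol as their median, eight of ten of the card's barriers fall between 20.9 kcal/mol and 28.8 kcal/mol. The card's test on itself: each member is left out in turn and given the median of the others; the mean absolute error is 2.6 kcal/mol, and 49% of the estimates lie within two kcal/mol. Estimated from the other members alone, this reaction's barrier is 25.0 kcal/mol. This reaction's calculated barrier is 26.2 kcal/mol. This reaction's barrier falls inside the span of eight of ten of the card's barriers. Estimate and calculation lie 1.2 kcal/mol apart, the estimate too low; on the mean the card errs by 2.6 kcal/mol, so this miss is the smaller. At the saddle point, for H9-C8 eight of ten of the card's reactions have 1.88 Å to 1.99 Å, the card estimates 1.92 Å, and the calculation gives 2.00 Å; for B9-H9 eight of ten of the card's reactions have 1.25 Å to 1.27 Å, the card estimates 1.26 Å, and the calculation gives 1.26 Å.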